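Look at the starting molecule with me, `C[Si](C)(C)C[C:8]([S:6][CH2:2][CH:4]=[CH2:1])=[CH2:9]`, and read off what sits where. S6 is the hinge. On one side it carries the allyl group, a chain of C2, C4 and C1, with C2 as the methylene carbon on sulfur and C1 as the open methylene end of the double bond. On the other side S6 is bonded to C8, a vinylic carbon. C8 is doubly bonded to the methylene end C9, and its remaining substituent is a methylene group that bears a trimethylsilyl group. The silicon is therefore one carbon away from the reacting atoms and is itself no part of them.

Now the product, `C[Si](C)(C)C[C:8](=[S:6])[CH2:9][CH2:1][CH:4]=[CH2:2]`. What has to happen to get there? C9-C1 forms, and S6-C2 breaks. The other four bonds shift along. C8-S6 rises to a double bond, and C2-C4 rises to a double bond. C9-C8 drops to a single bond, and C4-C1 drops to a single bond. Count the atoms involved: C9, C8, S6, C2, C4, C1. At the transition state the reacting atoms form a ring of six atoms, and in the calculation its shape is a chair.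

That leaves you with questions the drawing alone does not settle. How high is the barrier? Where on the path does the transition state lie? How long are the two sigma bonds there, and what is left to do near the product end?

Two conventions, and then we walk. On bonding, charges are IAO charges and bond orders are Wiberg bond orders in the IAO basis. On energy, what follows is electronic energy at B3LYP-D3(BJ)/def2-SVP in the gas phase wherever nothing else is named, with each barrier counted from the minimum at the reactant end of the path.

Does the path go through anything on the way, or is it one pass? Here the path has a single stage. Where is the top? In the computed path the transition state comes at 49% of the stretch of the path in which the bonds change. Go to that place and look at the two ends of the ring, the gap from C9 to C1 and the link from S6 to C2: 49% into the stretch of the path in which the bonds change, the electronic energy at B3LYP-D3(BJ)/def2-SVP in the gas phase stands at 19.4 kcal/mol above the minimum at the reactant end of the path; C9-C1 is 2.16 Å long (bond order 0.41), S6-C2 is 2.33 Å long (0.47). As for the position of this saddle point, judged by how far the bond changes have come, the transition state is central.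

How high is that, then? The climb comes out as a 19.4 kcal/mol barrier in electronic energy above the minimum at the reactant end of the path at B3LYP-D3(BJ)/def2-SVP in the gas phase. A single-point energy on the same geometry yields a 25.6 kcal/mol barrier in electronic energy above the minimum at the reactant end of the path at ωB97M-V/def2-TZVP//B3LYP-D3(BJ)/def2-SVP in the gas phase.

Do you want a mark for each sigma bond along the way? For the new bond, C9-C1 is half changed at 54% of the stretch of the path in which the bonds change. For the bond to sulfur, S6-C2 is half changed at 48% of that stretch.

Now move on past the top, toward the thioketone. What do you look at there? The same two distances, and the energy against the starting minimum. Close to the product end of the stretch the molecule stands as follows: 97% into the stretch of the path in which the bonds change, the electronic energy at B3LYP-D3(BJ)/def2-SVP in the gas phase stands at 0.3 kcal/mol above the minimum at the reactant end of the path; C9-C1 is 1.59 Å long (bond order 0.93), S6-C2 is 2.81 Å long (0.06).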